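How much does the barrier of this step differ from one level of theory to another?

Begin with the ring of five reacting atoms at the saddle point of `C1CC1[N+:6](=[CH2:3])[O-:4].Fc1ccccc1[C:7]#[CH:9]>>Fc1ccccc1[C:7]1=[CH:9][O:4][N:6](C2CC2)[CH2:3]1`: C3, N6, O4, C9 and C7. Walk round it in the drawing. On the left, `[CH2:3]=[N+:6]([O-:4])C1CC1` has C3 as a methylene end, double-bonded to N6. N6 carries the positive charge, the cyclopropyl group and O4, and O4 carries the negative charge. The alkyne `[CH:9]#[C:7]c1ccccc1F` has its triple bond between C7 and C9; C7 bears the fluorophenyl ring and C9 bears a hydrogen. Two bonds form: C3-C7 is one new bond, and O4-C9 is the other. C3-N6 drops to a single bond, and C7-C9 drops to a double bond. The product `Fc1ccccc1[C:7]1=[CH:9][O:4][N:6](C2CC2)[CH2:3]1` has a five-membered ring, with N6 bonded to O4 and C3 and the cyclopropyl group still on N6.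

As drawn, from left to right, this step is a 1,3-dipolar cycloaddition of a nitrone to an alkyne.

The saddle point and the minima on both sides were optimised at B3LYP-D3(BJ)/def2-SVP, the geometry's own level, and every other level here is a single point on those geometries. How high is the barrier at that level? What does each of the other levels do to it? And how does the reaction energy read from level to level?

For the energies, what follows is electronic energy at B3LYP-D3(BJ)/def2-SVP in the gas phase, with each barrier counted from the separated molecules, wherever nothing else is named.

Take the shifts in turn, and start with the basis set, keeping the functional of the optimisation: with B3LYP-D3(BJ)/def2-SVP as the reference, B3LYP-D3(BJ)/6-31G(d)//B3LYP-D3(BJ)/def2-SVP moves the barrier, counted from the separated molecules, by no more than 0.7 kcal/mol, in electronic energy in the gas phase: the two values count as about the same. A further basis set on that functional comes next: with B3LYP-D3(BJ)/def2-SVP as the reference, B3LYP-D3(BJ)/def2-TZVP//B3LYP-D3(BJ)/def2-SVP gives a barrier, counted from the separated molecules, that is 4.8 kcal/mol higher, in electronic energy in the gas phase. Now a second functional enters, with the first of those two basis sets: with B3LYP-D3(BJ)/def2-SVP as the reference, M06-2X/6-31G(d)//B3LYP-D3(BJ)/def2-SVP gives a barrier, counted from the separated molecules, that is 1.7 kcal/mol higher, in electronic energy in the gas phase. The same functional with the other basis set is the next case: with B3LYP-D3(BJ)/def2-SVP as the reference, M06-2X/def2-TZVP//B3LYP-D3(BJ)/def2-SVP gives a barrier, counted from the separated molecules, that is 5.9 kcal/mol higher, in electronic energy in the gas phase. A third functional remains: with B3LYP-D3(BJ)/def2-SVP as the reference, ωB97M-V/def2-TZVP//B3LYP-D3(BJ)/def2-SVP gives a barrier, counted from the separated molecules, that is 4.7 kcal/mol higher, in electronic energy in the gas phase.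

Now the barriers themselves, in that order behind the geometry's own level: one set of structures, the saddle point and the minima on both sides as optimised at B3LYP-D3(BJ)/def2-SVP, gives a barrier in electronic energy above the separated molecules in the gas phase of 8.3 kcal/mol at B3LYP-D3(BJ)/def2-SVP, 7.6 kcal/mol at B3LYP-D3(BJ)/6-31G(d), 13.1 kcal/mol at B3LYP-D3(BJ)/def2-TZVP, 10.0 kcal/mol at M06-2X/6-31G(d), 14.2 kcal/mol at M06-2X/def2-TZVP and 13.0 kcal/mol at ωB97M-V/def2-TZVP.

The reaction energies remain, in the same order of levels. The calculation has a -52.6 kcal/mol reaction energy between the separate, relaxed molecules of the two sides, in electronic energy at B3LYP-D3(BJ)/def2-SVP in the gas phase, and next to it a -54.7 kcal/mol reaction energy between the separate, relaxed molecules of the two sides, in electronic energy at B3LYP-D3(BJ)/6-31G(d)//B3LYP-D3(BJ)/def2-SVP in the gas phase. Then stand a -45.6 kcal/mol reaction energy between the separate, relaxed molecules of the two sides, in electronic energy at B3LYP-D3(BJ)/def2-TZVP//B3LYP-D3(BJ)/def2-SVP in the gas phase and a -57.7 kcal/mol reaction energy between the separate, relaxed molecules of the two sides, in electronic energy at M06-2X/6-31G(d)//B3LYP-D3(BJ)/def2-SVP in the gas phase. The set closes with a -50.1 kcal/mol reaction energy between the separate, relaxed molecules of the two sides, in electronic energy at M06-2X/def2-TZVP//B3LYP-D3(BJ)/def2-SVP in the gas phase and a -52.5 kcal/mol reaction energy between the separate, relaxed molecules of the two sides, in electronic energy at ωB97M-V/def2-TZVP//B3LYP-D3(BJ)/def2-SVP in the gas phase.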